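The bonds to be made and broken in `COc1ccccc1[C@H:4](C)[c:3]1[n:7][o:2][c:6](=O)[o:8]1>>COc1ccccc1[C@H:4](C)[N:7]=[C:3]=[O:8].O=[C:6]=[O:2]` are these: C4-N7 forms, and C4-C3, N7-O2 and C6-O8 break. Two further bonds, C3-O8 and O2-C6, each rise to a double bond. The reactant `COc1ccccc1[C@H:4](C)[c:3]1[n:7][o:2][c:6](=O)[o:8]1` contains a five-membered ring built from two carbons, one nitrogen and two oxygens. Going round this ring, C3 is bonded to N7, N7 to O2, O2 to C6, C6 to O8, and O8 back to C3. C6 also carries an exocyclic carbonyl oxygen, so three oxygens surround that carbon. C3 carries the one substituent on the ring, the stereocentre C4, and its two ring neighbours are N7 and O8. C4 bears a hydrogen, a methyl group and a benzene ring, which makes three carbon neighbours and one hydrogen on that atom. The benzene ring has a methoxy group on the ring carbon next to the one attached to C4. The products are the isocyanate `COc1ccccc1[C@H](C)N=C=O` and carbon dioxide, `O=C=O`. The step drawn here, read from left to right, is a loss of carbon dioxide from a dioxazolone to an isocyanate (the Lossen type).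

The drawn structures fix the account of the atoms. C4 parts from C3 and becomes bonded to N7, so the substituted carbon changes its partner from a ring carbon to the ring nitrogen. N7 parts from O2, and C6 parts from O8, so the ring opens at two places. C6 leaves with O2 and with its carbonyl oxygen as carbon dioxide, in which O2-C6 is a double bond. The other three ring atoms stay in the organic product, which has the open chain C4, N7, C3, O8. There C3 sits between N7 and O8, and C3-O8 is a double bond. None of the five ring atoms lies in a ring on the product side. The methyl group, the hydrogen and the benzene ring with its methoxy group stay on C4 and are unchanged as drawn. The same chirality mark stands at C4 on both sides, with N7 written where C3 stood. Neither side carries a formal charge, and the arrow joins the one reactant to both products in the same step.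

Energies are electronic, at B3LYP-D3(BJ)/def2-SVP in the gas phase, counted from the minimum at the reactant end of the path; how far a bond has come means the share made of its change in Wiberg bond order between the path's two ends. The step has a barrier of 35.8 kcal/mol and a reaction energy of -46.5 kcal/mol. The saddle point in numbers: C4-N7 2.23 Å (bond order 0.13), C4-C3 1.59 Å (bond order 0.79), N7-O2 1.95 Å (bond order 0.34) and C6-O8 2.10 Å (bond order 0.21). There the four forming and breaking bonds have come 44% of their way on the mean; in its class, 65 steps computed alike, the median is 45% and eight of ten lie between 44% and 46%: this step lies at the lower edge of that span, within a point of its end. Cut in two at their median reaction energy, -46.0 kcal/mol, these steps stand so: the more downhill half has its saddle points at a median of 45%, the other half at 46%: within a point of each other: in this class the two halves do not part; this step is of the more downhill half. Three classes computed alike, in the order of their median reaction energies, each with that median and with the median of how far the bonds have come at its saddle points: this step's class, 65 steps: -46.0 kcal/mol, 45%; a [2+2] cycloaddition of two ketenes to a 4-alkylidene beta-lactone (the diketene type), 251 steps: -30.8 kcal/mol, 33%; a [1,7]-sigmatropic hydrogen shift, 67 steps: -3.7 kcal/mol, 49%. Within one point of the median of this step's class: there lie eight of ten or more of its steps, and so much a next step of the class has to allow for.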